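Reading `C=C/[CH:4]=[N+:8](/C)[O-:7].NC(=O)[CH:2]=[CH2:6]>>C=C[C@H:4]1[N:8](C)[O:7][CH2:6][C@@H:2]1C(N)=O` from left to right, two bonds have to be made and two double bonds have to be given up: C4-C2 forms, O7-C6 forms, C4-N8 drops to a single bond and C2-C6 drops to a single bond. The step drawn here, read from left to right, is a 1,3-dipolar cycloaddition of a nitrone to an alkene.

The nitrone is the left-hand molecule. Its C4 carries one hydrogen and a vinyl group, and it is doubly bonded to N8. N8 carries a methyl group and a formal positive charge, and it is singly bonded to O7, which carries the formal negative charge. The carbon-carbon double bond of the vinyl group stands unchanged in the product. The alkene is acrylamide. Its C2 carries one hydrogen and a primary amide group, and C6 is the methylene end of the double bond, with two hydrogens. Reading the labels across the two molecules, C4 of the nitrone meets C2, the carbon with the amide, and O7 meets C6, the methylene end. The N8-O7 bond is drawn single on both sides. At the saddle point the reacting atoms form a ring of five atoms, and its shape is endo, with the amide carbonyl group s-cis to the C2-C6 double bond.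

The product is an isoxazolidine, a saturated ring of five atoms that runs C4, N8, O7, C6, C2 and back to C4. The formal charges are gone, and N8 is a neutral ring nitrogen with its methyl group. C4 now bears the vinyl group and C2 the amide, and both are drawn as stereocentres.

The geometries come from B3LYP-D3(BJ)/def2-SVP; the barriers, electronic energies in the gas phase, count from the separated molecules. At B3LYP-D3(BJ)/def2-SVP this step's barrier is 4.7 kcal/mol, at B3LYP-D3(BJ)/def2-TZVP 10.4 kcal/mol: a move by +5.7 kcal/mol. Its class, 299 steps computed alike, has a median of +5.5 kcal/mol for that change, with eight of ten from +4.3 kcal/mol to +6.6 kcal/mol: this step lies inside that span. A next step of this class computed alike: its barrier at B3LYP-D3(BJ)/def2-SVP plus the class's median, give or take 1.2 kcal/mol, is what to expect at B3LYP-D3(BJ)/def2-TZVP: it held in eight of ten or more of these steps. For this step too the sum came within the allowance: 10.2 kcal/mol, 0.2 kcal/mol from its barrier at B3LYP-D3(BJ)/def2-TZVP.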